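The ethoxycarbonyl member: `CCOC(=O)C[C:7]1([Cl:3])[N:1]=[N:6]1>>CCOC(=O)C[C:7][Cl:3].[N:1]#[N:6]`

The trifluoromethoxy member: `FC(F)(F)OC[C:7]1([Cl:3])[N:1]=[N:6]1>>FC(F)(F)OC[C:7][Cl:3].[N:1]#[N:6]`

Taken from left to right as drawn, the one reaction is a loss of dinitrogen from a diazirine to a carbene and so is the other.

Same in both, for my own reference: the left-hand side is one molecule built on a three-membered diazirine ring. The ring atoms are C7, N1 and N6, with N1 and N6 doubly bonded to each other. C7 also bears the chlorine Cl3 and a methylene carbon. The right-hand side is two molecules: dinitrogen, made of N1 and N6, and the carbene, in which C7 has only Cl3 and the methylene carbon as bonded partners. C7-N1 and C7-N6 are gone on the right-hand side, so the ring is gone too. N1-N6 is a double bond on the left-hand side and a triple bond on the right-hand side. Only one thing differs between the two reactions, the group on the methylene carbon. The ethoxycarbonyl member has the ester group there, attached through its carbonyl carbon. The trifluoromethoxy member has an oxygen there, and that oxygen bears a carbon with three fluorines. On both sides of each reaction, the methylene carbon stands between the group and C7.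

A reaction energy is, for both members, the difference between the separate, relaxed molecules of the two sides, left-hand side subtracted from right-hand side; structures are not part of the comparison: reactants and products are the gas-phase ones in both media; neither the kind of energy nor the level changes: each number is an electronic reaction energy at B3LYP-D3(BJ)/def2-SVP; reaction energies are ranked with their signs, the more negative being the lower, and not ranked at 1.0 kcal/mol or less apart.

The ethoxycarbonyl member has a reaction energy of 15.1 kcal/mol in the gas phase, the trifluoromethoxy member one of 11.7 kcal/mol; the two differ by 3.4 kcal/mol, with the trifluoromethoxy member the lower.

In a conductor-like polarizable continuum model of toluene the reaction energy of the ethoxycarbonyl member is 14.4 kcal/mol and that of the trifluoromethoxy member 10.5 kcal/mol; the two differ by 3.9 kcal/mol, with the trifluoromethoxy member the lower.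

Run the trifluoromethoxy member's reaction forwards and the ethoxycarbonyl member's backwards, on paper: the energy of that exchange is the trifluoromethoxy member's reaction energy less the ethoxycarbonyl member's.

Between the gas phase and the conductor-like model of toluene the shifts in reaction energy are -0.7 kcal/mol for the ethoxycarbonyl member, -1.2 kcal/mol for the trifluoromethoxy member; that takes the difference from -3.4 kcal/mol to -3.9 kcal/mol: a change of 0.5 kcal/mol.

From 57 reactions of this class 75 pairs were formed and counted: a pair's difference changes by a median of 0.1 kcal/mol, against 0.9 kcal/mol for a reaction energy alone, both as sizes; in eight pairs out of ten the change is 0.3 kcal/mol or less; 55 pairs can be ranked in the gas phase, and in the conductor-like model of toluene the ranking is unchanged in 54, reversed in none and lost, as too close, in 1; this pair is part of that count.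

Looking ahead to the next pair of this class, the difference in the gas phase serves as the estimate in the conductor-like model of toluene, to within 0.3 kcal/mol eight times out of ten; the ranking is kept in 54 of 55 ranked pairs; one reaction energy alone shifts by 0.9 kcal/mol in the median, at least double the 0.1 kcal/mol of a difference; the 0.3 kcal/mol reflects how the differences scatter, not how accurate the continuum model is.

For this pair the rule is off by 0.5 kcal/mol, a miss outside the 0.3 kcal/mol that covers eight pairs in ten; in the gas phase as in the conductor-like model of toluene, the lower reaction energy belongs to the trifluoromethoxy member.

How often such an estimate holds was counted on some computed cases of the class; for further cases it may hold less often.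

On the same geometries the more reliable ωB97M-V/def2-TZVP gives gas-phase reaction energies of +8.7 kcal/mol for the ethoxycarbonyl member and +5.5 kcal/mol for the trifluoromethoxy member.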